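Bonds to make and break in `C[C:8]#[C:3]C.C1CC1O[BH:4]OC1CC1>>C/[C:8](=[CH:3]\C)[B:4](OC1CC1)OC1CC1`: C8-B4 and C3-H4 form, B4-H4 breaks.

The step drawn here, read from left to right, is a hydroboration of an alkyne by a free monomeric borane, boron and hydrogen adding to one side over four centres.

The alkyne `C[C:8]#[C:3]C` has its triple bond between C8 and C3, and each of those two carbons carries one methyl group. The two ends are drawn alike, and swapping the labels C8 and C3 gives the same product structure as drawn. The borane `[BH:4](OC1CC1)OC1CC1` has three bonds at B4: one to H4 and one to each of two oxygens, and each oxygen carries a cyclopropyl group. B4 has no fourth substituent as drawn.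

In the product `C/[CH:3]=[C:8](\C)[B:4](OC1CC1)OC1CC1`, C8-C3 is a double bond. C8 bears its methyl group and B4, and C3 bears its methyl group and the former H4. As drawn, B4 and H4 stand cis across that double bond, and so do the two methyl groups.

The two barriers told here count from the separated molecules; in this class two molecules meet at the saddle point; all at B3LYP-D3(BJ)/def2-SVP in the gas phase, the geometries and harmonic frequencies too.

Vibrations keep half a quantum each even at absolute zero: the zero-point energy; its change on the way to the saddle point goes into the barrier.

With zero-point energy the barrier of this step reads 27.4 kcal/mol, in electronic energy 26.9 kcal/mol: they differ by the correction, +0.5 kcal/mol.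

Over 76 counted steps of the class: a median correction of +1.8 kcal/mol, +0.1 kcal/mol to +2.2 kcal/mol for four in five; this step's correction lies inside that range.

For a further step of the class: its electronic barrier plus 1.8 kcal/mol, margin 1.7 kcal/mol: enough in at least four of five counted steps.

Checked on this step itself: 28.7 kcal/mol from the rule, 27.4 kcal/mol from the calculation, a distance of 1.3 kcal/mol, inside the margin.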